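`C[C:9]([O:6][CH2:1][C:4](c1ccc(F)cc1)=[CH2:8])=[S:3]`

You have one bond to make, S3-C8, and one to break, O6-C1. Here is the reaction as drawn: `C[C:9]([O:6][CH2:1][C:4](c1ccc(F)cc1)=[CH2:8])=[S:3]>>C[C:9](=[O:6])[S:3][CH2:8][C:4](c1ccc(F)cc1)=[CH2:1]`. As drawn, from left to right, this step is a [3,3] rearrangement of an O-allylic thiono compound to the S-allylic thiolo compound, drawn as one step. What do you have on the left? C9 is a thiocarbonyl carbon, double-bonded to S3, single-bonded to O6, and carrying a methyl group. From O6 the chain runs to the methylene carbon C1, then to C4, and it ends at C8, a terminal methylene carbon joined to C4 by a double bond. What sits on C4? A para-fluorophenyl group. Where do the two reacting ends lie? Count along the chain from S3: C9, O6, C1, C4, C8, and S3 and C8 stand at the two ends of a chain of six atoms. And on the right? C9-O6 rises to a double bond and S3-C9 drops to a single bond, and C9 is now a carbonyl carbon. S3 carries C8 through the new bond, and C8 is a methylene carbon. C4-C8 drops to a single bond, C1-C4 rises to a double bond, and C1 is the terminal methylene carbon of the product. The two levels differ in how the energy is computed, not in the structures: the geometries are those of B3LYP-D3(BJ)/def2-SVP; by reaction energy is meant the difference between the reactant and the product, each at its lowest located minimum; all energies are electronic energies in the gas phase. The reaction energy of this step is -12.6 kcal/mol at B3LYP-D3(BJ)/def2-SVP, -14.6 kcal/mol at B3LYP-D3(BJ)/def2-TZVP, a shift of -2.0 kcal/mol. In this class, with 367 steps counted, shifts run from -2.7 kcal/mol to -1.8 kcal/mol in eight cases of ten, with a median of -2.3 kcal/mol; this step, one of those counted, lies inside that span. For a further step of this class, take 2.3 kcal/mol off the value at B3LYP-D3(BJ)/def2-SVP, and the result estimates that step's reaction energy at B3LYP-D3(BJ)/def2-TZVP, usually to within 0.5 kcal/mol, as far as that span reaches from the median; that margin is on the change of level alone. Worked on this step, -12.6 kcal/mol less 2.3 kcal/mol makes -14.9 kcal/mol, against -14.6 kcal/mol at B3LYP-D3(BJ)/def2-TZVP; the two values lie 0.3 kcal/mol apart, inside the margin; the rule aside, 2.0 kcal/mol separates the value at B3LYP-D3(BJ)/def2-SVP from the value at B3LYP-D3(BJ)/def2-TZVP.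

How often such an estimate holds was counted on some computed cases of the class; for further cases it may hold less often.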